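The bonds to be made in `C[C:6]#[N+:8][S-:7].c1coc([CH:9]=[O:3])n1>>C[C:6]1=[N:8][S:7][O:3][C@H:9]1c1ncco1` are C6-C9 and S7-O3, and none is broken outright. As drawn, from left to right, this step is a 1,3-dipolar cycloaddition of a nitrile sulfide to a carbonyl group. This way round is one of two ways in which these two partners could add; calculation alone does not settle which way such partners take in an experiment. The nitrile sulfide `C[C:6]#[N+:8][S-:7]` is a chain of C6, N8 and S7: C6 carries a methyl group and a triple bond to N8, N8 bears the formal positive charge, and S7 is the terminal atom with the formal negative charge. The aldehyde `c1coc([CH:9]=[O:3])n1` offers the C9-O3 double bond; C9 bears one hydrogen and is attached to the ring carbon between the oxygen and the nitrogen of an oxazole ring, and O3 is the terminal atom of the carbonyl group. The product `C[C:6]1=[N:8][S:7][O:3][C@H:9]1c1ncco1` holds a new five-membered ring of C6, N8, S7, O3 and C9 with no formal charges. In that ring C9-O3 drops to a single bond, C6-N8 is drawn as a double bond, and C9 is a stereocentre bearing its hydrogen and the oxazole ring. Both barriers are electronic energies in the gas phase, counted from the separated molecules, on geometries from B3LYP-D3(BJ)/def2-SVP. From B3LYP-D3(BJ)/def2-SVP to B3LYP-D3(BJ)/def2-TZVP this step's barrier goes from 10.6 kcal/mol to 13.2 kcal/mol: by +2.6 kcal/mol. Eight of ten of the 52 steps of its class computed alike show a move between +2.4 kcal/mol and +4.2 kcal/mol, with a median of +3.3 kcal/mol: this step lies inside that span. For a next step of this class computed alike, add the class's median to its barrier at B3LYP-D3(BJ)/def2-SVP and allow 0.9 kcal/mol either way for the barrier at B3LYP-D3(BJ)/def2-TZVP: it held in eight of ten or more of these steps. Left as they are, this step's two barriers are 2.6 kcal/mol apart; the sum with the median is 13.9 kcal/mol, 0.7 kcal/mol the distance left: within the allowance. None of the 52 steps counted is this step.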